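Notes to self, reading the drawing for what sits on and next to the reacting atoms: `C1CC1[NH2+:6][BH3-:8].CC/[CH:3]=[N:9]/C>>C1CC1[NH:6][BH2:8].CC[CH2:3][NH:9]C`. As drawn, from left to right, this step is a transfer of two hydrogens from an amine borane to an imine. The amine borane is `[BH3-:8][NH2+:6]C1CC1`: N6 carries a cyclopropyl group, H6, a second hydrogen and B8, with a formal plus charge on N6 and a formal minus charge on B8. B8 carries H8 and two further hydrogens. The imine is `CC/[CH:3]=[N:9]/C`: C3 carries an ethyl group and one hydrogen, and N9 carries a methyl group. H8 passes from B8 to C3: B8-H8 breaks and H8-C3 forms. H6 passes from N6 to N9: H6-N6 breaks and H6-N9 forms. C3-N9 drops to a single bond. On the right, `[BH2:8][NH:6]C1CC1` is neutral as drawn, with the cyclopropyl group and one hydrogen on N6 and two hydrogens on B8. The amine `CC[CH2:3][NH:9]C` has the methyl group, H6 and a propyl group on N9, and C3 is the end carbon of that propyl group, with two hydrogens, the former H8 among them. The barriers told here are electronic energies, all at B3LYP-D3(BJ)/def2-SVP; as its zero a barrier has the separated molecules; no structure was relaxed in a solvent model: each such model acts on the gas-phase geometries as they are. In the gas phase this step's barrier is 7.4 kcal/mol; in a conductor-like polarizable continuum model of toluene it is 10.8 kcal/mol, and the shift is +3.4 kcal/mol. Looking at all 117 counted steps of this class, the barrier shifts by a median of +5.2 kcal/mol, in eight of ten steps by +3.7 kcal/mol to +6.1 kcal/mol; this step belongs to those counted and lies below that span. For a further step that belongs to this class, add 5.2 kcal/mol to the value in the gas phase, and the result estimates that step's barrier in the conductor-like model of toluene; that estimate has a margin of 1.5 kcal/mol (so far does the span reach from its median); that margin is on the change of medium alone. On the present step 7.4 kcal/mol plus 5.2 kcal/mol comes out at 12.6 kcal/mol, while the conductor-like model of toluene gives 10.8 kcal/mol, so that 1.8 kcal/mol lies between the two, outside the margin; with nothing added the gap would be 3.4 kcal/mol. B3LYP-D3(BJ)/def2-SVP puts this step's gas-phase barrier too low: on the same geometries ωB97M-V/def2-TZVP gives 14.4 kcal/mol.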